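`C[C:3]([CH3:6])=[CH:4]/[C:1](C)=[N:2]/c1ccc(Cl)cc1`

C3 carries two methyl groups, and one of them, the group of C6, holds the hydrogen H6. C3 is doubly bonded to C4, which bears a lone hydrogen. C1 bears a methyl group of its own and is doubly bonded to N2, and N2 bears a chlorophenyl ring. The chain C6, C3, C4, C1, N2 runs over five atoms, so the two ends are joined through the double bonds. Here is the reaction as drawn: `C[C:3]([CH3:6])=[CH:4]/[C:1](C)=[N:2]/c1ccc(Cl)cc1>>C[C:3](=[CH2:6])/[CH:4]=[C:1](/C)[NH:2]c1ccc(Cl)cc1`.

The step drawn here, read from left to right, is a [1,5] sigmatropic shift of hydrogen from a methyl group, cis to the imine carbon and facing the lone pair of nitrogen, to the nitrogen of a 1-azadiene, giving a dienamine.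

Take nothing further on trust yet. By the drawing, H6-N2 forms and H6-C6 breaks. C6-C3 rises to a double bond, C3-C4 drops to a single bond, C4-C1 rises to a double bond, and C1-N2 drops to a single bond. What does the drawing leave open? It gives no cost for moving H6 from C6 to N2, and it gives no sequence for the two bonds to H6.

The forecaster assumed that H6 would have to be stretched away from C6 before N2 could engage it. It reasoned that nitrogen would be a better hydrogen acceptor than carbon, but it judged that this would lower the cost only somewhat. The forecaster inferred its barrier from that cost. The forecaster expected the breaking of H6-C6 to lead the forming of H6-N2. The forecaster expected a step close to thermoneutral, so the transition state should sit near the midpoint. The forecaster pictured the whole transfer as a single stage through one saddle point.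

Now the path, from the reactant end. One convention comes with it: unless something else is named, an energy here is an electronic energy at B3LYP-D3(BJ)/def2-SVP in the gas phase and a barrier is counted from the minimum at the reactant end of the path. For the bonds to H6, the bond orders are of Wiberg's kind, in the IAO basis and the charges are IAO charges.

Where does H6 stand between C6 and N2 at the opening point? 7% into the stretch of the path in which the bonds change, the electronic energy at B3LYP-D3(BJ)/def2-SVP in the gas phase stands at 10.1 kcal/mol above the minimum at the reactant end of the path; H6-N2 is 1.88 Å long (bond order 0.06), H6-C6 is 1.10 Å long (0.87).

Where does the top of the path lie? The transition state lies at 43% of the stretch of the path in which the bonds change.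

How high is that top? Computed, the height comes out as a 29.0 kcal/mol barrier in electronic energy above the minimum at the reactant end of the path at ωB97M-V/def2-TZVP//B3LYP-D3(BJ)/def2-SVP in the gas phase. The path's own figure is a 24.9 kcal/mol barrier in electronic energy above the minimum at the reactant end of the path at B3LYP-D3(BJ)/def2-SVP in the gas phase. The blind forecast of 35.0 kcal/mol for the barrier in electronic energy above the minimum at the reactant end of the path at B3LYP-D3(BJ)/def2-SVP in the gas phase proved 10.1 kcal/mol too high.

Which moves ahead at that top, H6-C6 or H6-N2? At the transition state, H6-C6 and H6-N2 are about equally far along. Over the stretch as a whole, H6-C6 has made half of its change by 41% of the stretch of the path in which the bonds change, and H6-N2 has made half of its change by 43% of that stretch. On the sequence, the blind forecast that H6-C6 would change before H6-N2 along the path stays open: the calculation does not settle it.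

As for the position of the saddle point, the blind forecast that the transition state would be central holds: early or late is judged here by the bond orders: on average the two forming and breaking bonds have come 52% of their way at the transition state (early under 40%, late over 60%), which makes it central; the place on the way, in per cent of the stretch, is a second measure. The blind forecast that the path would run in one stage holds: along the path the bonds change in one stage.

How do H6-N2 and H6-C6 stand beyond the top? 51% into the stretch of the path in which the bonds change, the electronic energy at B3LYP-D3(BJ)/def2-SVP in the gas phase stands at 22.2 kcal/mol above the minimum at the reactant end of the path; H6-N2 is 1.17 Å long (bond order 0.61), H6-C6 is 1.53 Å long (0.27).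

From the point at 51% of that stretch the energy has 18.4 kcal/mol yet to fall to the minimum at the product end of the path.

The calculation gives a 3.8 kcal/mol reaction energy in electronic energy between the minima at the two ends of the path at B3LYP-D3(BJ)/def2-SVP in the gas phase. At this level, the step lies somewhat uphill of the forecaster's guess that it would be close to thermoneutral.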